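In `c1ccc([C:4]#[N+:1][CH2-:5])cc1.C[C@H](Br)[CH:9]=[O:7]>>C[C@H](Br)[C@@H:9]1[C:4](c2ccccc2)=[N:1][CH2:5][O:7]1`, a phenyl ring sits on C4, and C9 carries a hydrogen and a carbon that bears a bromine and a methyl group.

As drawn, from left to right, this step is a 1,3-dipolar cycloaddition of a nitrile ylide to a carbonyl group.

What are the two molecules on the left? The ylide `[CH2-:5][N+:1]#[C:4]c1ccccc1` is an open chain of three atoms: C4 is triple-bonded to N1, which bears a formal positive charge, and N1 is bonded to C5, a methylene end with a formal negative charge. Its partner `C[C@H](Br)[CH:9]=[O:7]` is an aldehyde, with C9 double-bonded to O7, and the carbon beside C9 is a stereocentre.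

What stands on the right? The product `C[C@H](Br)[C@H:9]1[O:7][CH2:5][N:1]=[C:4]1c1ccccc1` is a neutral molecule with a five-membered ring that holds one oxygen and one nitrogen. The ring runs O7, C5, N1, C4, C9 and back to O7.

Which bonds are new, and which are gone? C4-C9 forms and C5-O7 forms, and the drawing shows no bond that breaks. C9-O7 drops to a single bond. The triple bond of the ylide appears as a double bond in the ring, and both formal charges are gone.

What is new at C9? It is now bonded to O7 and C4 and is drawn as a second stereocentre.

A reaction energy is the difference between the separate, relaxed molecules of the two sides; one set of geometries, optimised at B3LYP-D3(BJ)/def2-SVP, serves both levels; all energies are electronic energies in the gas phase. This step's reaction energy is -63.1 kcal/mol at M06-2X/def2-TZVP and -64.9 kcal/mol at ωB97M-V/def2-TZVP: a shift of -1.8 kcal/mol. In this class, with 51 steps counted, the shift has a median of -1.4 kcal/mol, eight of ten from -1.8 kcal/mol to -1.0 kcal/mol; this step, one of those counted, lies at the lower end of that span. For a further step of this class, its reaction energy at M06-2X/def2-TZVP less 1.4 kcal/mol stands for the one at ωB97M-V/def2-TZVP, with a margin of 0.4 kcal/mol, as far as that span reaches from the median; that margin is on the change of level alone. This step by the rule: -63.1 kcal/mol less 1.4 kcal/mol comes to -64.5 kcal/mol, against -64.9 kcal/mol at ωB97M-V/def2-TZVP; the difference, 0.4 kcal/mol, is inside the margin.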